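How high is the barrier for this copper complex to take up an aryl bromide? Turn to the drawing first: `CC[C@]1(c2cc[c:2]([Br:3])cc2)CN(C)Cc2sc(C)cc21.[Cu:4]<-1(<-[n]2c(cccc2)-c2[n]1cccc2)[N:1]1CCCC1=O>>[Cu:4]<-1([Br:3])(<-[n]2c(-c3[n]1cccc3)cccc2)([N:1]1CCCC1=O)[c:2]1ccc(cc1)[C@@]1(CC)CN(C)Cc2c1cc(C)s2`. The step is the cleavage of an aryl-halogen bond at a neutral copper complex, an oxidative addition. As the drawing has it, Cu4-C2 and Cu4-Br3 form while C2-Br3 breaks. Behind both geometries and energies stands the neural network potential OrbMol v2. The two molecules form one complex at the start. The ligands on Cu4 at the start include bipyridine and a deprotonated pyrrolidinone. N1 sits in a lactam ring beside a carbonyl group, and Cu4 holds it directly. Arrows in the drawing mark ligands that give both electrons of the bond. On the partner, Br3 sits on C2 of a benzene ring, and across that ring stands a quaternary carbon with an ethyl group, part of a ring that holds an amine nitrogen with a methyl group and is fused to a methylthiophene. The aryl halide is not yet bound to Cu4 at the start, and its approach is part of the climb. This is a single step of the cycle, from a complex taken as formed. The complex was taken as a singlet throughout.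

The forecaster had the drawing, the kind of step, the method and a note on the starting form, but no number. The forecaster read Cu4 as an electron-rich centre, pushed up by both ring nitrogens of the bipyridine and by the strongly donating N1, yet judged that raising it to the trivalent state stayed costly because its d orbitals lie low. It found little help in the aryl partner, whose para carbon is saturated and quaternary, leaving the ring close to neutral, with no acceptor to lower the antibonding orbital of C2-Br3 and no added hindrance at C2. The distant amine and thiophene, it reasoned, mattered only through some dispersion contact in the starting minimum, which pushed the apparent barrier up a little. It pictured a concerted three-centred saddle point with the ring coming in side-on, late in character because the product lay high, with Cu4-C2 almost formed and C2-Br3 clearly stretched. It therefore took the barrier to be substantial and placed the crowded product only moderately uphill, its strong new metal-aryl and metal-bromide bonds offset by a metal reluctant to be oxidised. With nothing around the complex to steady charge separation, it leaned further toward a tall barrier.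

Here is what the calculation found. OrbMol v2 was fitted to ωB97M-V/def2-TZVPD; a small network taught at this level on like steps corrected the electronic energies. The electronic energies hold no zero-point energy. The measure is gas-phase electronic energy, from the starting minimum, unless noted. The answer is a climb of 31.8 kcal/mol in electronic energy to the saddle point. Just one starting arrangement and conformer of the partners was followed. Alongside it comes a free energy barrier of 31.0 kcal/mol at 298 K and one atmosphere (low modes treated after Grimme). The thermal terms stem from the potential without the correction. On the barrier in electronic energy the forecaster offered 28.0 kcal/mol, which is 3.8 kcal/mol too low. The step ends 24.7 kcal/mol above its start in electronic energy. On end minus start in electronic energy the forecaster said 7.0 kcal/mol, which is 17.7 kcal/mol too low. The free energy of the step at 298 K comes to 22.4 kcal/mol.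

Now to the geometry. In the reactant form C2-Br3 is 1.90 Å, at the saddle point 2.21 Å, in the product form 3.14 Å. For C2-Br3 at the transition state the forecast was 2.16 Å, 0.05 Å too short. At the transition state Cu4-C2 is 2.08 Å, in the product form 1.90 Å. On Cu4-C2 in the transition state the forecaster gave 1.98 Å, which is 0.10 Å too short. Cu4-Br3 is 2.37 Å at the saddle and 2.36 Å in the product form. The angle C2-Cu4-Br3 is 59° at the saddle point and 95° in the product form. The angle N1-Cu4-C2 is 98° in the transition state and 80° in the product form. At the saddle point Cu4-N1 is 1.96 Å, in the product form 1.89 Å.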